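Student: Which bonds change in `[H]/N=[CH:5]/[CH2:2][NH:3][NH:7]C>>[NH:3]=[CH2:2].[H]/N=[CH:5]/[NH:7]C`, how high is the barrier, and what does the transition state look like?

Tutor: Begin with what the forecaster could see: the structures, the bonds that change, the level and the medium. What it could not see was any number from the calculation. Let us read the structures the same way. In the reactant `[H]/N=[CH:5]/[CH2:2][NH:3][NH:7]C`, C5 carries a doubly bonded nitrogen with its hydrogen and is joined to C2. C2 is joined to N3, N3 is joined to N7, and N7 carries a methyl group. The bonds C2-C5 and N3-N7 break, and N7-C5 forms. C2-N3 rises to a double bond. The chain comes apart into `[CH2:2]=[NH:3]`, which holds C2 and N3, and `[H]/N=[CH:5]/[NH:7]C`, which holds C5 and N7. At the transition state the reacting atoms C5, C2, N3 and N7 form a ring of four atoms.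

What would one expect from that alone? The forecaster reasoned that a four-center exchange has no favorable orbital phase relationship and should be intrinsically costly. It expected the weak nitrogen-nitrogen bond and the gain of conjugation to pay for the overall step, but it thought they would leave the cost of pressing two breaking bonds and one forming bond into one ring. The forecaster reasoned that the stronger carbon-carbon bond would need the greater stretch before it was effectively severed. The weaker nitrogen-nitrogen bond should end up somewhat shorter in absolute terms, yet it should be clearly broken in character. The forecaster judged that the transition state would lie roughly midway between reactant and product.

Now to the calculation, one item at a time, with the geometry as the opening item. The path passes through a transition state with a single imaginary frequency of 564i cm-1. The two breaking bonds start out with C2-C5 at 1.51 Å at the reactant end of the path and N3-N7 at 1.46 Å. The optimised transition state has C2-C5 at 1.72 Å at the transition state, and the forecast of 2.05 Å for C2-C5 was 0.33 Å too long. For the nitrogen-nitrogen bond the structure has N3-N7 at 1.82 Å. The forecast of 1.90 Å for N3-N7 was 0.08 Å too long, which counts as a hit. But the guess that C2-C5 would stretch more than N3-N7 and end up the longer of the two did not hold. Then comes N7-C5 at 1.53 Å, and the path closes with N7-C5 at 1.36 Å at the product end of the path.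

Energies are the next question. Unless something else is named, an energy here is an electronic energy at ωB97M-V/def2-TZVP on geometries from B3LYP-D3(BJ)/def2-SVP in the gas phase, and a barrier is counted from the minimum at the reactant end of the path. Across the whole step the calculation finds a reaction energy in electronic energy between the minima at the two ends of the path at ωB97M-V/def2-TZVP//B3LYP-D3(BJ)/def2-SVP in the gas phase that comes to -18.4 kcal/mol. The climb to the transition state comes out as a barrier of 67.3 kcal/mol in electronic energy above the minimum at the reactant end of the path at ωB97M-V/def2-TZVP//B3LYP-D3(BJ)/def2-SVP in the gas phase. The blind forecast of 55.0 kcal/mol for the barrier in electronic energy above the minimum at the reactant end of the path at ωB97M-V/def2-TZVP//B3LYP-D3(BJ)/def2-SVP in the gas phase was 12.3 kcal/mol too low.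

That leaves the character of the transition state, and for this we need a convention: the charges are IAO charges and the bond orders are of Wiberg's kind, in the IAO basis, at B3LYP-D3(BJ)/def2-SVP. The structure has a bond order of 0.84 for N7-C5 at the transition state, a bond order of 0.70 for C2-C5 and a bond order of 0.62 for N3-N7. Beside these stands a bond order of 1.14 for C2-N3. Put directly, the bond order of N3-N7 at the transition state, 0.62, is smaller than that of C2-C5, 0.70.

The charges on the two atoms of the forming bond come next. N7 carries a charge of -0.33 e on N7 at the reactant end of the path, then a charge of -0.15 e on N7 at the transition state. C5 carries a charge of 0.05 e on C5 at the reactant end of the path, then a charge of 0.12 e on C5 at the transition state.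

The motion across the barrier belongs here too. Of the stretching of the three forming and breaking bonds in the imaginary mode, N3-N7 makes up 77%. In the same mode, of the stretching of the three forming and breaking bonds in the imaginary mode, C2-C5 makes up 18%.

Now for the progress of each bond. N7-C5 stands at 68% of its change in bond order at the transition state, while C2-C5 stands at 29% of its change in bond order. Alongside these, N3-N7 stands at 37% of its change in bond order. By bond order, then, N3-N7 is less broken than the forecaster expected. At the transition state, N7-C5 is further along than C2-C5, and at the transition state, N7-C5 is further along than N3-N7. Along the path the bonds change in one stage. On average the three forming and breaking bonds stand at 45% of their change in bond order at the transition state, and the blind forecast that the transition state would be central holds: this is a central transition state.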